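The forecaster saw the drawn structures and the list of changing bonds; it saw no energy, no length and no bond order. The step as drawn is `[NH2+:9]([C@@](Oc1ccccc1)([O-:4])C)C[C@@H](C(N[C@@H](CC(C)C)CC(O)=O)=O)C.c1cc[nH:1][c:2](c1)=[O:7]>>C[C@H](C(=O)N[C@H](CC(=O)O)CC(C)C)C[NH:9][C@]([OH:4])(Oc1ccccc1)C.[n:1]1[c:2]([OH:7])cccc1`. In kind, the step is a proton relay by way of 2-pyridone which converts a zwitterionic tetrahedral adduct into the neutral one.

The drawing itself offers a fair amount. In the substrate one carbon carries a methyl group, a phenoxy group, O4 with a formal negative charge and N9 with a formal positive charge, and N9 bears H9. In the pyridone, a six-membered ring, N1 bears H1 and the neighbouring atom C2 bears O7 as a carbonyl oxygen. Two bonds form, O4-H1 and H9-O7, and two break, N9-H9 and N1-H1.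

The forecaster judged the charge-separated adduct to be very high in energy in the gas phase. It reasoned that neutralising these charges should release much energy, and, mistakenly, that the pyridone should pay a penalty for its change of tautomer; in the gas phase the free hydroxy tautomer is about as stable, or slightly more so. The forecaster inferred a figure for the barrier from this balance. It argued that the alkoxide oxygen O4 should be the strongest base present, and that H1 should reach it first. That should leave a ring whose oxygen O7 would be highly basic and would pull on H9. The forecaster concluded that the transfer of H9 should be the event at the top of the barrier. It expected this second transfer to release energy as well, so its transition state should be somewhat early. The forecaster expected H9 to stay closer to N9, with a moderate stretch of N9-H9. It expected the forming H9-O7 contact to be short and compressed.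

OrbMol v2 (a neural network potential) produced geometries and energies. Numbers mean gas-phase electronic energy, measured from the reactant-side minimum; at the start of the path the molecules form a single complex.

The energy balance of the step comes out as a -0.7 kcal/mol reaction energy, from start to end of the path, where the products remain together as one complex. For the climb itself, the computation gives a barrier of 4.6 kcal/mol. The blind forecast of 3.0 kcal/mol for the barrier lay 1.6 kcal/mol too low. One conformer and arrangement of the partners was followed, and a lower one is not ruled out.

The geometry and the bonding come next. Bond orders are Wiberg's, taken from GFN2-xTB. For H1 the computed geometry offers an N1-H1 distance of 1.05 Å at the reactant end. Next come an N1-H1 distance of 1.33 Å at the saddle point and an O4-H1 distance of 1.17 Å at the saddle point. For O4-H1 the optimised structures also give O4-H1 measuring 0.99 Å at the path's product end. The bonding of H1 in the transition structure appears as a bond order of 0.38 for N1-H1 at the saddle and a bond order of 0.49 for O4-H1. For the carbon-oxygen link of the ring, the computation gives a bond order of 1.35 for O7-C2.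

The remaining question concerns H9, which lies between N9 and O7. On the nitrogen side, the optimised structures give N9-H9 of length 1.04 Å at the path's start and an N9-H9 distance of 1.08 Å in the transition structure. The forecast of 1.17 Å for N9-H9 ended up 0.09 Å too long. The bonding of this atom appears as a bond order of 0.73 for N9-H9 and a bond order of 0.16 for H9-O7. On the oxygen side, the computed geometry offers an H9-O7 distance of 1.01 Å at the path's product end. The corresponding saddle-point value is an H9-O7 distance of 1.55 Å at the saddle. The forecast of 1.40 Å for H9-O7 lay 0.15 Å too short. The guess that the transfer of H9 would be the event at the top of the barrier did not hold: at the saddle H1 is in mid-transfer, while H9 is still on N9. The potential was trained to match ωB97M-V in def2-TZVPD. The energy of the saddle point was lowered by three tenths of a kcal/mol, to agree with DFT on similar steps. The electronic energies include no zero-point energy, and a hydrogen moves in this step. The drawing leaves out a hydrogen bond from a hydroxyl hydrogen of the substrate to O4, present at the start. Not drawn is a hydrogen bond at the start and at the transition state, from a hydrogen on nitrogen of the substrate to O7.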